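`[CH:8]#[N+:3][O-:7].C[CH:5]=[S:6]>>C[C@@H:5]1[O:7][N:3]=[CH:8][S:6]1`

`[CH:8]#[N+:3][O-:7].[CH2:5]=[S:6]>>[CH:8]1=[N:3][O:7][CH2:5][S:6]1`

The two reactions shown share their class: either one, taken from left to right as drawn, is a 1,3-dipolar cycloaddition of a nitrile oxide to a thiocarbonyl group.

The single change between the two structures is one group on C5: a methyl group in the methyl member, a hydrogen atom in the hydrogen member. The left-hand side of each reaction holds two separate molecules. One is the nitrile oxide, with C8 triply bonded to N3, O7 on N3, a formal positive charge on N3 and a formal negative charge on O7. The other is the thiocarbonyl partner, with C5 doubly bonded to S6. The right-hand side holds one uncharged molecule, a five-membered ring running C8, N3, O7, C5, S6. Two bonds are new: C8-S6 and O7-C5. No bond is gone outright. C8-N3 drops to a double bond, and S6-C5 drops to a single bond. The varied group stands directly on C5 on both sides, an atom whose bonds change: on the left it is on the thiocarbonyl carbon, on the right on the ring carbon between O7 and S6.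

Which member has the lower, that is the more negative, reaction energy is said only for differences above 1.0 kcal/mol; for both members the reaction energy is taken between the separate, relaxed molecules of the two sides, right-hand side less left-hand side; what is compared throughout is the electronic reaction energy at B3LYP-D3(BJ)/def2-SVP; the same structures, those optimised in the gas phase, are used in both media.

The reaction energies in the gas phase are -41.9 kcal/mol (the methyl member) and -43.0 kcal/mol (the hydrogen member), so that the hydrogen member lies 1.1 kcal/mol lower.

In a conductor-like polarizable continuum model of toluene, -41.1 kcal/mol is computed as the reaction energy of the methyl member, -42.7 kcal/mol as that of the hydrogen member: a difference of 1.6 kcal/mol, and the hydrogen member lies lower.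

On paper, the hydrogen member's reaction forwards and the methyl member's backwards add up to an exchange, whose energy is the hydrogen member's reaction energy less the methyl member's.

As the medium changes, the methyl member's reaction energy shifts by +0.8 kcal/mol, the hydrogen member's by +0.3 kcal/mol; the difference was -1.1 kcal/mol and becomes -1.6 kcal/mol: a change of 0.5 kcal/mol.

The count for this class covers 83 pairs built from 59 reactions: one reaction energy shifts by 1.0 kcal/mol and a pair's difference by 0.1 kcal/mol (median sizes); in eight pairs out of ten the difference changes by 0.5 kcal/mol at most; of 55 pairs with a lower member in the gas phase, that member is still the lower in the conductor-like model of toluene in 53, the other one in none, and the call is too close in 2; this pair was itself counted.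

Looking ahead to the next pair of this class, the difference in the conductor-like model of toluene can be put equal to the one in the gas phase, a rule that is off by 0.5 kcal/mol or less eight times out of ten; in 53 of the 55 ranked pairs the lower member stays the same; single reaction energies are shifted at least twice as much, 1.0 kcal/mol against 0.1 kcal/mol in the median; agreement between the two settings is counted; the accuracy of the continuum model is a separate matter.

Carried over unchanged, this pair's difference would be off by 0.5 kcal/mol, within the 0.5 kcal/mol allowed; and the hydrogen member keeps the lower reaction energy from the gas phase to the conductor-like model of toluene.

How often such an estimate holds was counted on some computed cases of the class; for further cases it may hold less often.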